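Start at the reactant end of the path, before any bond has started to change. Two partners are present there, each still intact: the ketene `CO[C:7](C)=[C:9]=O` and the aldehyde `C1CC([CH:1]=[O:3])C1`. Written as a reaction, with the reacting atoms labelled, the step is `CO[C:7](C)=[C:9]=O.C1CC([CH:1]=[O:3])C1>>CO[C@@:7]1(C)[C:9](=O)[O:3][C@@H:1]1C1CCC1`. As drawn, from left to right, this step is a [2+2] cycloaddition of a ketene with a carbonyl compound to a beta-lactone.

Take the ketene the way a synthetic chemist reads it. C7 is double-bonded to C9, and C9 is double-bonded in turn to its terminal oxygen. C9 carries nothing else. C7 has no hydrogen; it bears a methoxy group, attached through oxygen, and a methyl group. On the aldehyde, C1 is the carbonyl carbon and O3 is its oxygen. C1 bears one hydrogen and a cyclobutyl group. The carbon next to C1 is a ring carbon of that cyclobutyl group, with one hydrogen of its own. The cyclobutane is a four-membered carbon ring, and none of its bonds is among those that change.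

Now the bookkeeping. Two bonds form. C7-C1 is a new carbon-carbon bond, joining the substituted ketene carbon to the aldehyde carbon. C9-O3 is a new carbon-oxygen bond, joining the central ketene carbon to the aldehyde oxygen. C7-C9 drops to a single bond. C1-O3 drops to a single bond. The terminal oxygen on C9 stays doubly bonded and ends up as the carbonyl oxygen of the product.

Read as a synthetic plan, the drawing makes a carbon-carbon bond and a cyclic ester linkage in the same step, and every atom of both partners ends up in the product. Go round the new ring and you meet C7, C9, O3, C1 and then C7 again. The product therefore has a four-membered lactone ring, with a second four-membered ring, the cyclobutane, attached to it by a single bond. The methoxy and methyl groups stay on C7, and the hydrogen and the cyclobutyl group stay on C1. In the product, C7 bears the methoxy group, the methyl group, C9 and C1, while C1 bears hydrogen, O3, C7 and the cyclobutyl group. Both are stereocentres, and the drawn product gives one configuration at each.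

Counted from the complex of the two partners, the energies are electronic, at B3LYP-D3(BJ)/def2-SVP in the gas phase; how far a bond has come is measured by the share made of its change in Wiberg bond order from end to end of the path. This step's barrier is 16.8 kcal/mol and its reaction energy -35.1 kcal/mol. At the saddle point C7-C1 measures 2.50 Å (bond order 0.19) and C9-O3 measures 1.87 Å (bond order 0.37). On the mean the two forming bonds have come 28% of their way at the saddle point; the 342 steps of its class computed alike show a median of 34%, eight of ten between 29% and 41%: this step lies at the lower edge of that span, within a point of its end. Of these steps the half with a reaction energy of -30.7 kcal/mol or under has its saddle points at a median of 32%, the other half at 36%: 4 points apart, the more downhill half the less far along, but step by step the tie is weak (a correlation of +0.33 between reaction energy and progress; under +0.50): in this class the two halves do not part clearly; this step is of the more downhill half. Three classes computed alike, in the order of their median reaction energies, each with that median and with the median of how far the bonds have come at its saddle points: 149 steps of the kind a 1,3-dipolar cycloaddition of a nitrile imine to an alkyne: -107.9 kcal/mol, 15%; this step's own class, 342 steps: -30.7 kcal/mol, 34%; 45 steps of the kind a loss of dihydrogen from a cyclohexa-1,4-diene to an arene: -3.4 kcal/mol, 47%. On a next step of this step's class allow for 7 points to either side of the class's median: eight of ten or more of its steps lie within that.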